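I start with the two molecules as drawn. The diene is `CC(=O)O/[CH:4]=[CH:3]/[CH:8]=[CH2:7]`. Its end C4 bears an acetoxy group through oxygen, and its other end C7 is a plain methylene. The partner is `C=C[CH:6]=[O:2]`. Here the reacting pair is the carbonyl, C6 and O2, and C6 carries a vinyl group that stays as it is.

Now the bonds. C7-C6 forms. C4-O2 forms. C7-C8 drops to a single bond, and C3-C4 drops to a single bond as well. C8-C3 rises to a double bond. C6-O2 drops to a single bond. The product is `C=C[C@@H:6]1[CH2:7][CH:8]=[CH:3][C@@H:4](OC(C)=O)[O:2]1`, a ring with one oxygen in it, where C4 holds two oxygen atoms and C6 keeps its vinyl group.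

At the saddle point the reacting atoms form a ring of six atoms, and the approach is exo. The saddle point and the minima on both sides were optimised at B3LYP-D3(BJ)/def2-SVP. Every other level only re-evaluates the energy on those structures.

What do I want to learn? How high is the barrier at the level of the geometries? What does each further level make of it? How much of it is the dispersion term?

I fix the convention: barriers are counted from the separated molecules; unless something else is named they are given in electronic energy, in the gas phase, at B3LYP-D3(BJ)/def2-SVP.

On its own structures the step has a barrier of 16.5 kcal/mol in electronic energy above the separated molecules at B3LYP-D3(BJ)/def2-SVP in the gas phase. With the dispersion term left out, I get a barrier of 25.2 kcal/mol in electronic energy above the separated molecules at B3LYP/def2-SVP//B3LYP-D3(BJ)/def2-SVP in the gas phase. Next basis set, dispersion term back in: a barrier of 16.6 kcal/mol in electronic energy above the separated molecules at B3LYP-D3(BJ)/6-31G(d)//B3LYP-D3(BJ)/def2-SVP in the gas phase. Then I turn to the next name and find a barrier of 18.0 kcal/mol in electronic energy above the separated molecules at M06-2X/6-31G(d)//B3LYP-D3(BJ)/def2-SVP in the gas phase. Its second basis set yields a barrier of 20.4 kcal/mol in electronic energy above the separated molecules at M06-2X/6-311+G(d,p)//B3LYP-D3(BJ)/def2-SVP in the gas phase. The remaining level returns a barrier of 23.1 kcal/mol in electronic energy above the separated molecules at ωB97X-D/6-311+G(d,p)//B3LYP-D3(BJ)/def2-SVP in the gas phase.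

Now the shifts, in the same order. On the dispersion question, at B3LYP-D3(BJ)/def2-SVP, in electronic energy, the D3(BJ) dispersion term lowers the barrier, counted from the separated molecules, by 8.7 kcal/mol. Going from B3LYP-D3(BJ)/def2-SVP to B3LYP-D3(BJ)/6-31G(d)//B3LYP-D3(BJ)/def2-SVP, in electronic energy in the gas phase, moves the barrier, counted from the separated molecules, by 0.1 kcal/mol, which counts as about the same. Going from B3LYP-D3(BJ)/def2-SVP to M06-2X/6-31G(d)//B3LYP-D3(BJ)/def2-SVP, in electronic energy in the gas phase, raises the barrier, counted from the separated molecules, by 1.5 kcal/mol. Going from B3LYP-D3(BJ)/def2-SVP to M06-2X/6-311+G(d,p)//B3LYP-D3(BJ)/def2-SVP, in electronic energy in the gas phase, raises the barrier, counted from the separated molecules, by 3.9 kcal/mol. Going from B3LYP-D3(BJ)/def2-SVP to ωB97X-D/6-311+G(d,p)//B3LYP-D3(BJ)/def2-SVP, in electronic energy in the gas phase, raises the barrier, counted from the separated molecules, by 6.6 kcal/mol.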